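What has to be known, and what can be read from the drawing alone? Here is the step: `COC/[C:7]([CH-:9][N+:8]#[C:2]C)=[N:1]\C>>COC[c:7]1[cH:9][n:8][c:2](C)[n:1]1C`. As drawn, from left to right, this step is a ring closure of a C-imidoyl nitrile ylide to an imidazole. On the left, C2 stands at one end of an open chain. It carries a methyl group and is triply bonded to N8, which bears a formal positive charge. N8 is joined to C9, a carbon with one hydrogen and a formal negative charge. C9 is joined to C7, which carries the methoxymethyl group and a double bond to N1. N1, at the other end of the chain, carries a methyl group of its own. The new bond is C2-N1. The product holds a five-membered ring. Nothing in the drawing is marked as broken.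

The drawing stops there. Bond orders and charges will be needed, and the charges are IAO charges and the bond orders are of Wiberg's kind, in the IAO basis, at B3LYP-D3(BJ)/def2-SVP. How wide is the gap between C2 and N1 at the transition state? How far has the new bond come by then? Do C9-C7, C2-N8 and C7-N1 already differ from what is drawn? Does either end of the new bond take up or give away charge? And how high is the pass?

Take the distance. The optimised saddle point has a single imaginary frequency of 130i cm-1 and a C2-N1 distance of 2.62 Å at the transition state. The ring in the product has a C2-N1 distance of 1.38 Å at the product end of the path.

What of the bonding itself? The calculation has C2-N1 with a bond order of 0.17 at the transition state, and C2-N1 has made 8% of its change in bond order. Along the chain, the same structure has C9-C7 with a bond order of 1.15, C2-N8 with a bond order of 2.09 and C7-N1 with a bond order of 1.71. The transition state is early.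

Now the charge at the two ends of the new bond. C2 carries a charge of 0.03 e on C2 at the reactant end of the path and a charge of 0.09 e on C2 at the transition state. N1 carries a charge of -0.33 e on N1 at the reactant end of the path and a charge of -0.34 e on N1 at the transition state.

That leaves the energy, and its terms have to be fixed: the level is ωB97M-V/def2-TZVP//B3LYP-D3(BJ)/def2-SVP in the gas phase and the energies are given in electronic energy, unless something else is named; a barrier is counted from the reactant at its lowest located minimum. The climb to the saddle point comes out as a 1.1 kcal/mol barrier in electronic energy above the reactant at its lowest located minimum at ωB97M-V/def2-TZVP//B3LYP-D3(BJ)/def2-SVP in the gas phase. Where does the step end? The two sides of the drawing are separated by a reaction energy in electronic energy between the separate, relaxed molecules of the two sides at ωB97M-V/def2-TZVP//B3LYP-D3(BJ)/def2-SVP in the gas phase that comes to -70.8 kcal/mol.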